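What barrier does the step `COc1ccccc1[C:2]1=[CH:3][O:5][C:9]1(C)C>>COc1ccccc1[C:2]([CH:3]=[O:5])=[C:9](C)C` have at each level of theory, and how far does that number differ from level to level?

The one bond that has to break is O5-C9, and no bond has to form between atoms that stand apart in the reactant. The drawn orders change as well: O5-C3 rises to a double bond, C2-C9 rises to a double bond, and C3-C2 drops to a single bond. The reactant holds a four-membered ring of three carbons and one oxygen. C9 carries two methyl groups, C2 carries the methoxyphenyl group, and C3 carries a single hydrogen. In the product, C3 is the carbon of an aldehyde group on C2.

The step drawn here, read from left to right, is a four-electron ring opening of a 2H-oxete.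

The saddle point and the minima on both sides were optimised at B3LYP-D3(BJ)/def2-SVP, and every other level here is a single point on those geometries. How high is the saddle point above the reactant at each level? What reaction energy does each level give? By how much does each single point differ from the geometry's own level?

To begin with the convention, energies are given in electronic energy at B3LYP-D3(BJ)/def2-SVP in the gas phase, unless something else is named, and a barrier is counted from the reactant at its lowest located minimum. The ring opening faces a barrier above the reactant at its lowest located minimum, in electronic energy at B3LYP-D3(BJ)/def2-SVP in the gas phase that comes to 24.1 kcal/mol. The first pair of single points shares one functional and differs in basis set. The first of the pair has a barrier above the reactant at its lowest located minimum, in electronic energy at ωB97X-D/def2-SVP//B3LYP-D3(BJ)/def2-SVP in the gas phase that comes to 29.4 kcal/mol. The second has a barrier above the reactant at its lowest located minimum, in electronic energy at ωB97X-D/6-311+G(d,p)//B3LYP-D3(BJ)/def2-SVP in the gas phase that comes to 28.1 kcal/mol. The next two single points share one basis set, each with a functional of its own. Here the ring opening faces a barrier above the reactant at its lowest located minimum, in electronic energy at ωB97M-V/def2-TZVP//B3LYP-D3(BJ)/def2-SVP in the gas phase that comes to 28.4 kcal/mol. Beside it stands a barrier above the reactant at its lowest located minimum, in electronic energy at PBE0-D3(BJ)/def2-TZVP//B3LYP-D3(BJ)/def2-SVP in the gas phase that comes to 27.7 kcal/mol. The final single point returns to the basis set of the second, with another functional. It yields a barrier above the reactant at its lowest located minimum, in electronic energy at M06-2X/6-311+G(d,p)//B3LYP-D3(BJ)/def2-SVP in the gas phase that comes to 30.5 kcal/mol.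

The path ends at the product, where O5-C3 and C2-C9 are drawn as double bonds. What energy separates it from the reactant? The geometry's own level has a -18.2 kcal/mol reaction energy between the reactant and the product, each at its lowest located minimum, in electronic energy at B3LYP-D3(BJ)/def2-SVP in the gas phase. The pair with the shared functional has a -15.6 kcal/mol reaction energy between the reactant and the product, each at its lowest located minimum, in electronic energy at ωB97X-D/def2-SVP//B3LYP-D3(BJ)/def2-SVP in the gas phase and a -16.7 kcal/mol reaction energy between the reactant and the product, each at its lowest located minimum, in electronic energy at ωB97X-D/6-311+G(d,p)//B3LYP-D3(BJ)/def2-SVP in the gas phase. The two levels on the shared basis set have a -15.8 kcal/mol reaction energy between the reactant and the product, each at its lowest located minimum, in electronic energy at ωB97M-V/def2-TZVP//B3LYP-D3(BJ)/def2-SVP in the gas phase and a -14.2 kcal/mol reaction energy between the reactant and the product, each at its lowest located minimum, in electronic energy at PBE0-D3(BJ)/def2-TZVP//B3LYP-D3(BJ)/def2-SVP in the gas phase. The final single point has a -16.1 kcal/mol reaction energy between the reactant and the product, each at its lowest located minimum, in electronic energy at M06-2X/6-311+G(d,p)//B3LYP-D3(BJ)/def2-SVP in the gas phase.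

How far does each barrier stand from the one at the geometry's own level? The levels keep their order. For the first of the pair with the shared functional, from B3LYP-D3(BJ)/def2-SVP to ωB97X-D/def2-SVP//B3LYP-D3(BJ)/def2-SVP the barrier, counted from the reactant at its lowest located minimum, rises by 5.3 kcal/mol; both barriers are in electronic energy in the gas phase. For the second of that pair, from B3LYP-D3(BJ)/def2-SVP to ωB97X-D/6-311+G(d,p)//B3LYP-D3(BJ)/def2-SVP the barrier, counted from the reactant at its lowest located minimum, rises by 4.0 kcal/mol; both barriers are in electronic energy in the gas phase. On the shared basis set, from B3LYP-D3(BJ)/def2-SVP to ωB97M-V/def2-TZVP//B3LYP-D3(BJ)/def2-SVP the barrier, counted from the reactant at its lowest located minimum, rises by 4.3 kcal/mol; both barriers are in electronic energy in the gas phase. With the other functional on that basis set, from B3LYP-D3(BJ)/def2-SVP to PBE0-D3(BJ)/def2-TZVP//B3LYP-D3(BJ)/def2-SVP the barrier, counted from the reactant at its lowest located minimum, rises by 3.6 kcal/mol; both barriers are in electronic energy in the gas phase. The final single point closes the series: from B3LYP-D3(BJ)/def2-SVP to M06-2X/6-311+G(d,p)//B3LYP-D3(BJ)/def2-SVP the barrier, counted from the reactant at its lowest located minimum, rises by 6.4 kcal/mol; both barriers are in electronic energy in the gas phase.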